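Student: How high is the barrier for closing `Cc1occ(O)c1C` across the ring oxygen to give `CC1=C(O)[C@@H]2O[C@]12C`, and what does the transition state look like?

Tutor: Let us begin where somebody with only the drawings began. The forecaster thought at once that everything about this step should be costly. It reasoned that the delocalised bonding of the five-membered ring would have to be given up entirely. It also expected the two small fused rings of the product to be expensive to build. The forecaster pictured the ring oxygen leaving the plane of the ring while its two carbon neighbours would swing toward each other. The methyl group and the hydroxy group were expected to shift the energies only marginally. The forecaster concluded that the barrier should be very high. It reasoned further that a product lying high above the reactant should pull the transition state toward itself, so that the saddle point would be late. On the same line of thought, the forecaster expected the new bond to have closed much of its gap by then.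

Now read the labelled reaction for yourself: `C[c:7]1o[cH:1][c:8](O)[c:3]1C>>C[C@:7]12O[C@H:1]1[C:8](O)=[C:3]2C`. C7 carries a methyl group and C1 carries a hydrogen, and both are bonded to the ring oxygen. C7-C1 forms, so a three-membered ring of C7, the oxygen and C1 closes. The four carbons C7, C1, C8 and C3 make up a four-membered ring in the drawn product. C8-C1 drops to a single bond, C7-C3 drops to a single bond, and C8-C3 rises to a double bond. C8 keeps its hydroxy group and C3 keeps its methyl group throughout.

The natural thing to ask next is how close the two carbons stand at the saddle point. The optimised structure has a C7-C1 distance of 2.01 Å at the transition state, to be set beside a C7-C1 distance of 1.46 Å at the product end of the path. On this length, the blind forecast of 1.95 Å for C7-C1 at the transition state came out 0.06 Å too short, which counts as a hit. The saddle point itself is identified by a single imaginary frequency of 585i cm-1, and the path has a single stage.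

A distance alone does not tell how much bonding there is, and for that we need a convention: the bond orders are of Wiberg's kind, in the IAO basis and the charges are IAO charges, at B3LYP-D3(BJ)/def2-SVP. In the calculation we find C7-C1 with a bond order of 0.40 at the transition state, and C7-C1 has covered 33% of the way to its product bond order. Around the carbon frame there are C8-C1 with a bond order of 1.02, C7-C3 with a bond order of 1.01 and C8-C3 with a bond order of 1.57. The charges on the two carbons that join can be followed as well. C1 goes from a charge of -0.06 e on C1 at the reactant end of the path to a charge of -0.25 e on C1 at the transition state. For C7 the corresponding pair is a charge of 0.17 e on C7 at the reactant end of the path and a charge of 0.39 e on C7 at the transition state. Concerning where the saddle point lies along the path, the blind forecast that the transition state would be late does not hold: this is an early transition state.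

That leaves your question about the height. A word on the bookkeeping: what follows is electronic energy at ωB97M-V/def2-TZVP on geometries from B3LYP-D3(BJ)/def2-SVP in the gas phase wherever nothing else is named, with each barrier counted from the minimum at the reactant end of the path. The product end is placed by a reaction energy in electronic energy between the minima at the two ends of the path at ωB97M-V/def2-TZVP//B3LYP-D3(BJ)/def2-SVP in the gas phase that comes to 56.0 kcal/mol. The climb to the saddle point comes out as a 95.1 kcal/mol barrier in electronic energy above the minimum at the reactant end of the path at ωB97M-V/def2-TZVP//B3LYP-D3(BJ)/def2-SVP in the gas phase. The blind forecast of 62.0 kcal/mol for the barrier in electronic energy above the minimum at the reactant end of the path at ωB97M-V/def2-TZVP//B3LYP-D3(BJ)/def2-SVP in the gas phase came out 33.1 kcal/mol too low.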